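Notes to self on one step, drawn as `s1c(S(N)(=O)=O)nn2/c(=N\[H])c(C#N)c[n:1]c12.C=C[CH2:5][Br:7]>>S(c1sc2n(n1)/c(c(C#N)c[n+:1]2[CH2:5]C=C)=N\[H])(=O)(=O)N.[Br-:7]`.

The forecaster thought that N1 would use its in-plane lone pair to attack C5 from the rear and expel bromide.

What happens here is a displacement of halide from an alkyl halide by a pyridine-type nitrogen.

Reading the drawing for later: the substrate is a six-membered ring fused to a five-membered ring that holds sulfur. The six-membered ring carries the cyano group and the exocyclic imine, and the five-membered ring carries the sulfonamide group. N1 is the ring nitrogen next to the fusion carbon. C5 is the methylene carbon bonded to Br7 in the allyl bromide. In the product N1 carries the allyl group through C5 and a formal positive charge, and Br7 is bromide. So N1-C5 forms and C5-Br7 breaks.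

The forecaster reasoned that two neutral partners would give a cation and a bromide anion. It reasoned that only the attraction within that pair would stabilise the charge separation. The forecaster judged the substrate a poor nucleophile because the cyano group and the sulfonamide-bearing ring would make the fused system electron-poor. The forecaster mistakenly thought that the exocyclic imine would give some push through the ring, but that group is a π acceptor, like a carbonyl. The allyl group should help at the saddle point, and bromide should be a good leaving group. The forecaster weighed these effects to reach one figure for the barrier. The forecaster expected a late and charge-separated transition state from the weak nucleophile. It expected C5-Br7 to be strongly stretched and N1-C5 to be substantially formed but long.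

Now the calculation.

The source of energies and geometries is OrbMol v2 (a neural network potential).

Numbers mean gas-phase electronic energy, counted from the complex of the two partners, save where noted.

How high is the step? The calculation returns a 37.1 kcal/mol barrier; the blind forecast of 28.0 kcal/mol for the barrier lay 9.1 kcal/mol too low. The path began from one starting conformer.

Next, the leaving side. The optimised structures give C5-Br7 of length 1.96 Å at the path's reactant end. Beside it stands C5-Br7 measuring 2.65 Å in the transition structure, and the forecast of 2.55 Å for C5-Br7 proved 0.10 Å too short.

For the angle at C5, the saddle point has N1-C5-Br7 at 161° at the saddle.

GFN2-xTB yielded the Wiberg bond orders and the charges. The two changing bonds there show N1-C5 with a bond order of 0.46 at the transition state and C5-Br7 with a bond order of 0.32.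

Last, the nitrogen side. The product has N1-C5 at 1.49 Å at the end of the path. The saddle point has an N1-C5 length of 1.86 Å at the saddle, and the forecast of 2.00 Å for N1-C5 proved 0.14 Å too long. The potential approximates ωB97M-V in def2-TZVPD.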